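In `COC(=O)c1ccc[c:8]([O:1]/[C:9](C)=[N:4]/C)c1>>COC(=O)c1ccc[c:8]([N:4](C)[C:9](C)=[O:1])c1`, C8-N4 has to form and C8-O1 has to break. As drawn, from left to right, this step is a Chapman rearrangement.

The reactant is an aryl imidate. Its benzene ring carries two groups, set meta to each other: a methyl ester group on one ring carbon and the oxygen O1 on the ring carbon C8. The two ring neighbours of C8 each carry a hydrogen, and the rest of the ring has the same plain make-up, with four ring hydrogens in all. O1 has single bonds to two carbons, C8 and C9. C9 bears a methyl group and has a double bond to N4, and N4 bears a methyl group of its own. The reacting atoms form an open chain of four as drawn, running C8, O1, C9, N4, and the nitrogen at one end has no bond to the ring carbon at the other.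

The ring carbon C8 ends up bonded to nitrogen in place of oxygen. In the same step, O1-C9 rises to a double bond and C9-N4 drops to a single bond.

The product is a tertiary amide. N4 now bears the ring, its methyl group and C9, while C9 bears its methyl group and a double bond to O1, which has lost its link to the ring.

The methyl ester group is drawn alike on both sides, still meta to C8, and none of its bonds changes. Each side of the arrow is a single uncharged molecule, and the two are isomers.

Counted from the reactant at its lowest located minimum; in this class one molecule passes through the saddle point; all at B3LYP-D3(BJ)/def2-SVP, geometries and harmonic frequencies too, as an ideal gas at 298.15 K and 1 atm. From electronic to Gibbs free energy a barrier adds three changes: zero-point energy, thermal enthalpy, and entropy times minus the temperature. 40.0 kcal/mol in electronic energy, 39.2 kcal/mol in free energy: a correction of -0.8 kcal/mol. In the 127 reactions counted for this class the median correction is -1.0 kcal/mol, four in five from -1.7 kcal/mol to -0.5 kcal/mol; here it lies inside that range. What to try on a further reaction of the class: take off 1.0 kcal/mol, allow a margin of 0.7 kcal/mol; at least four cases in five stayed inside that. For this reaction the median correction gives 39.0 kcal/mol, the computed barrier 39.2 kcal/mol: a gap of 0.2 kcal/mol, inside the margin.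

How often such an estimate holds was counted on some computed cases of the class; for further cases it may hold less often.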